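Which bonds are made and broken in `COC(OC)[CH2:2][C:7](=O)[CH:9]=[N+:8]=[N-:5]>>COC(OC)[CH2:2][CH:9]=[C:7]=O.[N:8]#[N:5]`, and how does this step stand in its class?

C7 is a ketone carbon: it carries a double bond to oxygen and stands between C2 and C9. C2 is a methylene carbon whose other neighbour bears two methoxy groups. C9 carries one hydrogen and the diazo group, with N8 bonded to C9, a formal positive charge on N8 and a formal negative charge on N5. As drawn, from left to right, this step is a Wolff rearrangement.

The reactant `COC([CH2:2][C:7](=O)[CH:9]=[N+:8]=[N-:5])OC` is a diazo ketone with a dimethyl acetal at the end of its carbon chain. On the product side stand two molecules, the ketene `COC([CH2:2][CH:9]=[C:7]=O)OC` and dinitrogen `[N:8]#[N:5]`. C9-N8 breaks, and N8 departs with N5. N8-N5, drawn double in the reactant, is the triple bond of dinitrogen. C2-C7 breaks and C2-C9 forms: C2 passes from C7 to C9. C7-C9, drawn single in the reactant, rises to a double bond. In the ketene, C7 has two neighbours, the oxygen and C9, each joined to it by a double bond, and C9 bears C2 and its hydrogen.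

Both levels are run on one set of geometries, from B3LYP-D3(BJ)/def2-SVP; reaction energies are differences between the separate, relaxed molecules of the two sides; electronic energies in the gas phase are used throughout. This step's reaction energy reads -21.6 kcal/mol at B3LYP-D3(BJ)/def2-SVP and -33.5 kcal/mol at ωB97M-V/def2-TZVP; that is a shift of -11.9 kcal/mol. Within the class, over 110 counted steps, shifts run from -12.1 kcal/mol to -10.9 kcal/mol in eight cases of ten, with a median of -11.2 kcal/mol; this step is among those counted and lies inside that span. With a further step of this class in hand, the estimate of the reaction energy at ωB97M-V/def2-TZVP is the value at B3LYP-D3(BJ)/def2-SVP less 11.2 kcal/mol, allowing 0.9 kcal/mol, that span's farthest reach from its median; the margin tells how well the one level can stand in for the other in this class, not how accurate either is. Applied to this step, the rule turns -21.6 kcal/mol into -32.8 kcal/mol (less 11.2 kcal/mol); at ωB97M-V/def2-TZVP the calculation gives -33.5 kcal/mol, a gap of 0.7 kcal/mol, inside the margin.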